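`CCOC(=O)[C:2]1=[CH:1][C@@H:4](C)[O:3]1>>CCOC(=O)[C:2](/[CH:1]=[CH:4]/C)=[O:3]`

`CN(C)C(=O)[C:2]1=[CH:1][C@@H:4](C)[O:3]1>>CN(C)C(=O)[C:2](/[CH:1]=[CH:4]/C)=[O:3]`

Taken from left to right as drawn, each of the two reactions is a four-electron ring opening of a 2H-oxete.

Both reactions start from the same four-membered ring, made up of O3, C2, C1 and C4, with a double bond between C2 and C1 and a methyl group on C4. The right-hand side of each reaction is an open chain, and the changes of bonds are the same for both members. O3-C4 breaks, which opens the ring. O3-C2 rises to a double bond, and O3 becomes the oxygen of a carbonyl group at C2. C1-C4 rises to a double bond, with the methyl group at its C4 end. C2-C1 drops to a single bond. The one group that is changed stands on C2: ethoxycarbonyl in the ethoxycarbonyl member, dimethylcarbamoyl in the dimethylcarbamoyl member. On both sides of each reaction it sits directly on an atom whose bonds change. On the left-hand side, that atom is the ring carbon C2; on the right-hand side, it is the carbonyl carbon C2. The group is bonded to C2 through its own carbonyl carbon, so the right-hand side holds two carbonyl groups side by side.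

A reaction energy is, for both members, the difference between the reactant and the product, each at its lowest located minimum, left-hand side subtracted from right-hand side; a difference of 1.0 kcal/mol or less is too close to call; above that, the lower reaction energy is the more negative or less positive one; the four reaction energies are electronic energies, computed for the gas phase; structures are not part of the comparison: reactants and products are those optimised at B3LYP-D3(BJ)/def2-SVP for both levels. The reaction energies at B3LYP/def2-SVP are -26.1 kcal/mol (the ethoxycarbonyl member) and -27.1 kcal/mol (the dimethylcarbamoyl member): a difference of 1.0 kcal/mol, too close to call. The ethoxycarbonyl member has a reaction energy of -26.4 kcal/mol at B3LYP-D3(BJ)/def2-SVP, the dimethylcarbamoyl member one of -27.5 kcal/mol; the dimethylcarbamoyl member's reaction energy is the lower of the two, by 1.1 kcal/mol. The difference, the dimethylcarbamoyl member's reaction energy less the ethoxycarbonyl member's, is itself a reaction energy: that of a formal exchange, the dimethylcarbamoyl member's reaction run forwards and the ethoxycarbonyl member's run backwards. Putting B3LYP-D3(BJ)/def2-SVP in place of B3LYP/def2-SVP shifts the ethoxycarbonyl member's reaction energy by -0.3 kcal/mol and the dimethylcarbamoyl member's by -0.4 kcal/mol; the difference reads -1.0 kcal/mol at B3LYP/def2-SVP and -1.1 kcal/mol at B3LYP-D3(BJ)/def2-SVP and so changes by 0.1 kcal/mol. The count for this class covers 368 pairs built from 264 reactions: this change of level shifts a reaction energy by 0.6 kcal/mol and the difference within a pair by 0.3 kcal/mol, median sizes; in eight pairs out of ten the difference changes by at most 0.6 kcal/mol; for the 310 pairs that can be ranked at B3LYP/def2-SVP, the ranking at B3LYP-D3(BJ)/def2-SVP is the same in 297, reversed in none and too close to call in 13; the pairs counted for the class include this pair. In the case of one more pair from this class, the difference at B3LYP/def2-SVP serves as the estimate at B3LYP-D3(BJ)/def2-SVP, to within 0.6 kcal/mol eight times out of ten; in 297 of the 310 ranked pairs the lower member stays the same; one reaction energy alone shifts by 0.6 kcal/mol in the median, at least double the 0.3 kcal/mol of a difference; agreement between the two settings is counted; the accuracy of either level is a separate matter. This pair's own difference changes by 0.1 kcal/mol between the two settings, within the rule's 0.6 kcal/mol; no ranking can be given at B3LYP/def2-SVP; at B3LYP-D3(BJ)/def2-SVP the dimethylcarbamoyl member is the lower.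

How often such an estimate holds was counted on some computed cases of the class; for further cases it may hold less often.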